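Every bond stays in place on both sides of this step, and the phenyl on the pyrazole, the amino group beside the carbonyl and the thiophene with its cyclopropyl amide all remain attached as drawn. Start and end share this drawing: `n1n(c(N)[c:4](c1)[C:7](=[O:2])[NH:5][c:3]1sc(c[cH:1]1)C(NC1CC1)=O)-c1ccccc1` We read the moving part off it: C7-N5 joins the carbonyl carbon to the amide nitrogen, and N5 also carries C3 of the thiophene and H5. The step is a rotation around the carbon-nitrogen bond in an N-aryl amide. In the form it leaves C3 stands on the side of O2, and in the form it reaches H5 does. Behind coordinates and energies stands the neural network potential OrbMol v2. We hold its results back and first hear the blind forecast.

The forecaster took the start for the usual trans secondary amide, with the thienyl ring lying nearly coplanar with the amide and the hydrogen on C1 or the ring sulfur making a weak favourable contact with O2, and judged it a well-stabilised minimum. Turning about C7-N5 had to break the overlap between the nitrogen lone pair and the carbonyl, but the forecaster thought this cheaper than in a simple alkyl amide. The thiophene, carrying its electron-withdrawing carboxamide, already drew on that lone pair, and the aminopyrazole pushed electron density into the carbonyl at C4, leaving C7 competing less for it. The amino hydrogen bond to O2 seemed likely to persist through the turn, perhaps even strengthening, and the barrier was placed below that of ordinary amides yet still substantial. At the saddle the forecaster pictured the nitrogen pyramidalising and C7-N5 stretching toward a single bond. In the end state the thienyl ring seemed pushed against the pyrazole, forced to twist and give up conjugation and its contact with O2, with some stacking perhaps offsetting the loss and leaving that form uphill of the start.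

Now we turn to the calculation. The scale is gas-phase electronic energy, from the first minimum. We find a climb of 14.7 kcal/mol to the saddle point. The path was traced from one starting conformer. The guess of 14.5 kcal/mol for the barrier turned out 0.2 kcal/mol too low. The end lies 2.9 kcal/mol above the start, which leaves a return barrier of 11.8 kcal/mol. The guess for the end minus the start, 4.5 kcal/mol, proved 1.6 kcal/mol too high.

We take the axis first. C7-N5 comes to 1.46 Å in the transition state, against 1.37 Å in the form it leaves and 1.38 Å in the form it reaches. The forecast of 1.43 Å for the axis at the transition state came out 0.03 Å too short. Next we chalk up the angles on the board. The dihedral angle O2-C7-N5-H5 moves from about 175° through 69° in the transition structure to about 0°, and at the transition state the torsion O2-C7-N5-C3 comes to -58°; it is about 0° in the form it leaves and about -175° in the form it reaches. The angle sum at N5 goes from 360° in the form it leaves to about 335° in the transition structure and to 360° in the form it reaches. At the transition state both groups on N5 lean toward O2, one on each face of the carbonyl plane. Just one of the two ways over the top was calculated. We finish with the bonds around the turning unit. In the form it leaves C7-O2 is 1.23 Å, at the saddle point 1.22 Å, in the form it reaches 1.23 Å, and at the saddle point C7-C4 stands at 1.43 Å; it is 1.45 Å in the form it leaves and 1.46 Å in the form it reaches. N5-C3 turns as well on the way: the twist about N5-C3 (zero when flat) is about 0° in the form it leaves, about 45° in the transition structure and about 85° in the form it reaches. The potential imitates ωB97M-V in def2-TZVPD.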